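`C=C/[CH:2]=[N+:4](/C)[O-:7].C[C:6]#[C:1]c1ccco1`

The ring in which the bonds change has five atoms, and I take them from two molecules: C2, N4 and O7 from `C=C/[CH:2]=[N+:4](/C)[O-:7]`, C1 and C6 from `C[C:6]#[C:1]c1ccco1`. I read the oxygen-bearing molecule now. C2 is joined to N4 by a double bond and carries the vinyl group. N4 carries a methyl group and the formal plus charge. O7 sits on N4 and carries the formal minus charge. That makes a unit of three atoms with two open ends, C2 and O7.

Now the other molecule. C1 and C6 share a triple bond. C1 carries the furan ring. C6 carries a methyl group. I keep those labels fixed from here on. Two ends have to meet two carbons, and there are two ways to pair them. That is the fork.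

Path 1 is `C=C/[CH:2]=[N+:4](/C)[O-:7].C[C:6]#[C:1]c1ccco1>>C=C[C@@H:2]1[N:4](C)[O:7][C:1](c2ccco2)=[C:6]1C`. It forms C2-C6 and O7-C1. Path 2 is `C=C/[CH:2]=[N+:4](/C)[O-:7].C[C:6]#[C:1]c1ccco1>>C=C[C@@H:2]1[N:4](C)[O:7][C:6](C)=[C:1]1c1ccco1`. It forms C2-C1 and O7-C6. In each path C2-N4 drops to a single bond. The carbons C1 and C6 share a double bond in each product, and the formal charges on N4 and O7 are gone.

What differs is where the substituents land. In `C=C[C@H:2]1[C:6](C)=[C:1](c2ccco2)[O:7][N:4]1C`, the furan ring stands on C1, next to O7, and the methyl group stands on C6, next to C2. In `C=C[C@H:2]1[C:1](c2ccco2)=[C:6](C)[O:7][N:4]1C`, the methyl group stands on C6, next to O7, and the furan ring stands on C1, next to C2. The vinyl group stays on C2 in each product. Each product ring holds O7, N4, C2 and the two former alkyne carbons.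

The drawings give me connections and nothing on heights. Bond orders come in now, and I fix their meaning. Bond orders are Wiberg bond orders in the IAO basis, at B3LYP-D3(BJ)/def2-SVP. Three things are open. How far has each new bond come at each transition state? How high is each barrier? Which path has the lower one?

I take path 1 to its saddle point. The optimised structure has C2-C6 at 2.17 Å and O7-C1 at 2.11 Å at the transition state of path 1. How far have those two bonds come in order? C2-C6 has made 35% of its change in bond order, and O7-C1 has made 30% of its change in bond order.

The same two questions go to path 2. The calculation finds C2-C1 at 2.24 Å and O7-C6 at 2.01 Å at the transition state of path 2. As for the bond orders, C2-C1 has made 31% of its change in bond order, and O7-C6 has made 34% of its change in bond order.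

Now the heights. Energies are given in electronic energy at ωB97M-V/def2-TZVP//B3LYP-D3(BJ)/def2-SVP in the gas phase and a barrier is counted from the separated molecules, unless something else is named. I put the two saddle points side by side: going from path 2 to path 1 raises the barrier in electronic energy above the separated molecules at ωB97M-V/def2-TZVP//B3LYP-D3(BJ)/def2-SVP in the gas phase by 4.2 kcal/mol, from 12.1 kcal/mol to 16.3 kcal/mol. The verdict comes next: path 2 is favoured over path 1, of the paths computed.

What else sets the two apart? I start with the products. Do they differ in energy too? The reaction energy in electronic energy between the separate, relaxed molecules of the two sides at ωB97M-V/def2-TZVP//B3LYP-D3(BJ)/def2-SVP in the gas phase on path 1, -44.4 kcal/mol, is higher than that on path 2, -48.3 kcal/mol.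

And where do the saddle points stand along their paths? The transition state is early in both paths.

Inside path 2, which of the two new bonds has come further? O7-C6 and C2-C1 are about equally far along at the transition state of path 2.

One check remains. The barrier in electronic energy above the separated molecules at B3LYP-D3(BJ)/def2-SVP in the gas phase on path 1, 12.6 kcal/mol, is higher than that on path 2, 8.5 kcal/mol.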